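`O=[C:1]1[CH2:7][C@@:4](c2ccncc2)(C(F)(F)F)[O:8]1`

A: Start at C4. It carries a trifluoromethyl group and a pyridine ring, and it is bonded to the ring oxygen O8 and to the methylene carbon C7.

B: And the other side of the ring?

A: C1 is the carbonyl carbon, joined to both O8 and C7. The lactone ring has four atoms. The reaction as drawn is `O=[C:1]1[CH2:7][C@@:4](c2ccncc2)(C(F)(F)F)[O:8]1>>O=[C:1]=[O:8].FC(F)(F)[C:4](c1ccncc1)=[CH2:7]`.

B: What has to change between the two sides?

A: C7-C1 breaks, and C4-O8 breaks. C7-C4 rises to a double bond, and O8-C1 rises to a double bond.

A: The step drawn here, read from left to right, is a loss of carbon dioxide from a beta-lactone ([2+2] cycloreversion to an alkene).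

B: How high is the saddle point on the way there?

A: First the convention: unless something else is named, an energy here is an electronic energy at ωB97M-V/def2-TZVP on geometries from B3LYP-D3(BJ)/def2-SVP in the gas phase, and a barrier is counted from the reactant at its lowest located minimum. The calculation places the step at a 46.5 kcal/mol barrier in electronic energy above the reactant at its lowest located minimum at ωB97M-V/def2-TZVP//B3LYP-D3(BJ)/def2-SVP in the gas phase.

B: What becomes of that number when the kind of energy changes?

A: Take the kinds in turn, beginning with zero-point energy. Zero-point energy is the vibrational energy that a molecule keeps even in its lowest quantum state. With it included, the step has a 44.1 kcal/mol barrier in electronic energy with zero-point energy above the reactant at its lowest located minimum at ωB97M-V/def2-TZVP//B3LYP-D3(BJ)/def2-SVP in the gas phase.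

B: And at the level of the geometries?

A: Going from electronic energy to electronic energy with zero-point energy at B3LYP-D3(BJ)/def2-SVP in the gas phase lowers the barrier, counted from the reactant at its lowest located minimum, by 2.4 kcal/mol.

B: Enthalpy next?

A: Here the step shows a 44.4 kcal/mol barrier in enthalpy above the reactant at its lowest located minimum at ωB97M-V/def2-TZVP//B3LYP-D3(BJ)/def2-SVP in the gas phase. Going from electronic energy to enthalpy at B3LYP-D3(BJ)/def2-SVP in the gas phase lowers the barrier, counted from the reactant at its lowest located minimum, by 2.1 kcal/mol.

B: And the next one along?

A: The harmonic treatment brings a 43.8 kcal/mol barrier in free energy (harmonic, 1 atm) above the reactant at its lowest located minimum at ωB97M-V/def2-TZVP//B3LYP-D3(BJ)/def2-SVP in the gas phase. Going from electronic energy to free energy (harmonic, 1 atm) at B3LYP-D3(BJ)/def2-SVP in the gas phase lowers the barrier, counted from the reactant at its lowest located minimum, by 2.7 kcal/mol.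

B: What of the low modes?

A: Treated after Grimme, they give a 43.8 kcal/mol barrier in free energy (low modes after Grimme, 1 atm) above the reactant at its lowest located minimum at ωB97M-V/def2-TZVP//B3LYP-D3(BJ)/def2-SVP in the gas phase.

B: And the standard state?

A: On the molar standard state, the harmonic treatment comes out at a 43.8 kcal/mol barrier in free energy (harmonic, 1 M) above the reactant at its lowest located minimum at ωB97M-V/def2-TZVP//B3LYP-D3(BJ)/def2-SVP in the gas phase. The Grimme treatment on that standard state comes out at a 43.8 kcal/mol barrier in free energy (low modes after Grimme, 1 M) above the reactant at its lowest located minimum at ωB97M-V/def2-TZVP//B3LYP-D3(BJ)/def2-SVP in the gas phase.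

B: From where is the count made? One molecule enters, so the question concerns that molecule alone.

A: The path has a minimum of its own at its reactant end. That point carries a 46.5 kcal/mol barrier in electronic energy above the minimum at the reactant end of the path at ωB97M-V/def2-TZVP//B3LYP-D3(BJ)/def2-SVP in the gas phase.

B: Where does the step lead?

A: It leads to carbon dioxide and the alkene. The step has a reaction energy of -12.7 kcal/mol in electronic energy between the minima at the two ends of the path at ωB97M-V/def2-TZVP//B3LYP-D3(BJ)/def2-SVP in the gas phase. The same step shows a reaction energy of -15.3 kcal/mol in electronic energy between the minima at the two ends of the path at B3LYP-D3(BJ)/def2-SVP in the gas phase.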